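What happens in this step, `[CH:1]#[N+:5][S-:8].COC[C:9](c1ncco1)=[O:6]>>COC[C@:9]1(c2ncco2)[CH:1]=[N:5][S:8][O:6]1`, and what barrier do I allow for on a next step of its class?

Two bonds have to be made, C1-C9 and S8-O6, and no bond is broken outright: C9-O6 drops to a single bond, and C1-N5 goes from triple to double. The step drawn here, read from left to right, is a 1,3-dipolar cycloaddition of a nitrile sulfide to a carbonyl group. This way round is one of two ways in which these two partners could add; calculation alone does not settle which way such partners take in an experiment.

One partner, `[CH:1]#[N+:5][S-:8]`, has C1 bearing one hydrogen and joined to N5, which carries the positive formal charge. N5 is bound to S8, which carries the negative formal charge. The other partner, `COC[C:9](=[O:6])c1ncco1`, is a ketone with C9 as its carbonyl carbon and O6 as its oxygen. C9 bears a methoxymethyl group and an oxazole ring, attached through the ring carbon that stands between the ring nitrogen and the ring oxygen. In the product, `COC[C@:9]1(c2ncco2)[CH:1]=[N:5][S:8][O:6]1`, the new bonds close a ring of five atoms, C9, C1, N5, S8 and O6, with no formal charge left. C9 now bears O6, C1 and both of its original groups, and it is drawn with one configuration.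

Geometries from B3LYP-D3(BJ)/def2-SVP; on them electronic energies in the gas phase, barriers from the separated molecules. From B3LYP-D3(BJ)/def2-SVP to ωB97M-V/def2-TZVP this step's barrier goes from 11.4 kcal/mol to 15.9 kcal/mol: by +4.5 kcal/mol. The median move among 52 steps of its class computed alike is +3.0 kcal/mol; between +2.0 kcal/mol and +4.0 kcal/mol fall eight of ten moves: this step lies over the upper end of that span. The barrier at ωB97M-V/def2-TZVP of a next step computed alike is estimated by its barrier at B3LYP-D3(BJ)/def2-SVP with the class's median added, give or take 1.0 kcal/mol: in eight of ten cases or more a counted step stayed within the allowance. Left as they are, this step's two barriers are 4.5 kcal/mol apart; once the median is added the distance is 1.5 kcal/mol (the sum: 14.4 kcal/mol): outside the allowance. The 52 steps counted do not include this step.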